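Start with the groups sitting on the reacting atoms, as drawn in `C[c:1]1[n:4][cH:9][cH:5][n:10][n:6]1.C[C:2](CO)=[CH2:3]>>C[C@:1]12[N:4]=[CH:9][C@H:5]([N:10]=[N:6]1)[C@@:2](C)(CO)[CH2:3]2`. As drawn, from left to right, this step is a Diels-Alder reaction of an azine with an alkene. In the azine, C1 carries a methyl group and C5 carries one hydrogen. In the alkene, C2 carries a methyl group and a hydroxymethyl group, and C3 is a methylene end with two hydrogens. The azine is a six-membered ring of three nitrogens and three carbons. Going round it from C1, the atoms are N4, C9, C5, N10 and N6. The double bond of the alkene joins C2 and C3. The product side holds one molecule, a bicyclic adduct of the two. Two new bonds form, C1-C3 and C5-C2. C3-C2 drops to a single bond. In what was the azine ring, C1-N6, C1-N4, N10-C5 and C9-C5 each drop to a single bond, and N6-N10 and N4-C9 each rise to a double bond. C1 now carries its methyl group, N4, N6 and C3. C5 carries its hydrogen, C9, N10 and C2. C2 carries its methyl group, its hydroxymethyl group, C3 and C5. Three bridges of two atoms each link C1 and C5: N4 and C9, N6 and N10, C3 and C2. One set of geometries, optimised at B3LYP-D3(BJ)/def2-SVP, serves both levels; electronic energies in the gas phase are used throughout; reaction energies are differences between the separate, relaxed molecules of the two sides. For this step the calculation gives a reaction energy of -13.7 kcal/mol at B3LYP-D3(BJ)/def2-SVP and of -7.0 kcal/mol at B3LYP-D3(BJ)/def2-TZVP, a shift of +6.7 kcal/mol. In this class, with 586 steps counted, the same change of level shifts the reaction energy by +6.0 kcal/mol in the median, by +5.1 kcal/mol to +7.5 kcal/mol in eight of ten; this step is among those counted and lies inside that span. Given a further step of the class, the class's rule gives its reaction energy at B3LYP-D3(BJ)/def2-TZVP as the one at B3LYP-D3(BJ)/def2-SVP plus 6.0 kcal/mol, usually to within 1.5 kcal/mol, that span's farthest reach from its median; the margin tells how well the one level can stand in for the other in this class, not how accurate either is. For this step the rule yields -13.7 kcal/mol plus 6.0 kcal/mol, that is -7.7 kcal/mol; the calculation at B3LYP-D3(BJ)/def2-TZVP has -7.0 kcal/mol, 0.7 kcal/mol away, inside the margin.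

How often such an estimate holds was counted on some computed cases of the class; for further cases it may hold less often.

For steps of this kind the more reliable ωB97M-V/def2-TZVP puts the reaction energy about 10 kcal/mol lower than B3LYP-D3(BJ)/def2-TZVP does, which would make it about -17 kcal/mol for this step.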